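What is the barrier of the step `CC[N+:8](=[CH2:3])[O-:6].Clc1cccc([C:9]#[CH:7])c1>>CC[N:8]1[CH2:3][C:9](c2cccc(Cl)c2)=[CH:7][O:6]1`, and how does the number depend on the kind of energy, the level and the medium?

C3 is a methylene end bonded to N8, which carries the ethyl group and the formal positive charge. O6 is bonded to N8 and has the formal negative charge. On the other partner, C9 bears the aryl ring with its meta chlorine, and C7 is the terminal alkyne carbon with one hydrogen. C3-C9 and O6-C7 form, so a ring of five atoms closes, and C3-N8 drops to a single bond and C7-C9 to a double bond. As drawn, from left to right, this step is a 1,3-dipolar cycloaddition of a nitrone to an alkyne.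

The forecaster reasoned that the unsubstituted methylene end would keep the dipole small and open. It thought such an end would hold the barrier down. The forecaster mistook C3 for the more nucleophilic end of the dipole, which in a nitrone is the oxygen, and judged C7 to be the more electron-poor end of the alkyne. It concluded that joining C3 to C9 would give the less favourable orbital match. The aryl group would also stand close to the new C3-C9 bond, and that should add to the cost. The forecaster expected a barrier above that of the other orientation. For the product, the forecaster pictured the ring double bond as conjugated with the aryl ring and thought the ring stable. It argued that additions of this type to alkynes should be strongly downhill.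

The barrier comes first. What follows is electronic energy at ωB97M-V/def2-TZVP on geometries from B3LYP-D3(BJ)/def2-SVP in the gas phase, with each barrier counted from the separated molecules, wherever nothing else is named. The calculation finds a 13.6 kcal/mol barrier at ωB97M-V/def2-TZVP//B3LYP-D3(BJ)/def2-SVP in the gas phase, in electronic energy, above the separated molecules. The blind forecast of 17.0 kcal/mol for the barrier in electronic energy above the separated molecules at ωB97M-V/def2-TZVP//B3LYP-D3(BJ)/def2-SVP in the gas phase proved 3.4 kcal/mol too high.

With zero-point energy, the step has a 14.6 kcal/mol barrier at ωB97M-V/def2-TZVP//B3LYP-D3(BJ)/def2-SVP in the gas phase, in electronic energy with zero-point energy, above the separated molecules. The enthalpy scale gives a 14.3 kcal/mol barrier at ωB97M-V/def2-TZVP//B3LYP-D3(BJ)/def2-SVP in the gas phase, in enthalpy, above the separated molecules. Free energy comes next, with a 26.5 kcal/mol barrier at ωB97M-V/def2-TZVP//B3LYP-D3(BJ)/def2-SVP in the gas phase, in free energy (harmonic, 1 atm), above the separated molecules. The treatment of low modes gives a 28.0 kcal/mol barrier at ωB97M-V/def2-TZVP//B3LYP-D3(BJ)/def2-SVP in the gas phase, in free energy (low modes after Grimme, 1 atm), above the separated molecules.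

The standard state is the reference to which a free energy refers: for dissolved molecules, a fixed concentration takes the place of the fixed pressure of a gas. On the molar scale, the harmonic treatment comes to a 24.6 kcal/mol barrier at ωB97M-V/def2-TZVP//B3LYP-D3(BJ)/def2-SVP in the gas phase, in free energy (harmonic, 1 M), above the separated molecules. The low-mode treatment on that scale comes to a 26.1 kcal/mol barrier at ωB97M-V/def2-TZVP//B3LYP-D3(BJ)/def2-SVP in the gas phase, in free energy (low modes after Grimme, 1 M), above the separated molecules.

Now the level of theory. One set of structures, the saddle point and the minima on both sides as optimised at B3LYP-D3(BJ)/def2-SVP, gives a barrier in electronic energy above the separated molecules in the gas phase of 8.8 kcal/mol at B3LYP-D3(BJ)/def2-SVP, 14.4 kcal/mol at M06-2X/def2-TZVP, 14.0 kcal/mol at ωB97X-D/6-311+G(d,p), 10.9 kcal/mol at ωB97X-D/def2-SVP and 13.6 kcal/mol at ωB97M-V/def2-TZVP. Against the level of the geometry, going from B3LYP-D3(BJ)/def2-SVP to M06-2X/def2-TZVP//B3LYP-D3(BJ)/def2-SVP, in electronic energy in the gas phase, raises the barrier, counted from the separated molecules, by 5.6 kcal/mol. In the same comparison, going from B3LYP-D3(BJ)/def2-SVP to ωB97X-D/6-311+G(d,p)//B3LYP-D3(BJ)/def2-SVP, in electronic energy in the gas phase, raises the barrier, counted from the separated molecules, by 5.2 kcal/mol. The third comparison is this: going from B3LYP-D3(BJ)/def2-SVP to ωB97X-D/def2-SVP//B3LYP-D3(BJ)/def2-SVP, in electronic energy in the gas phase, raises the barrier, counted from the separated molecules, by 2.1 kcal/mol.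

Continuum solvent comes last. The barrier, counted from the separated molecules, rises by 3.2 kcal/mol on the way from the gas phase into a conductor-like polarizable continuum model of acetonitrile, at B3LYP-D3(BJ)/def2-SVP, in electronic energy, and the barrier, counted from the separated molecules, rises by 2.2 kcal/mol on the way from the gas phase into the SMD (solvation model based on density) continuum model of acetonitrile, at B3LYP-D3(BJ)/def2-SVP, in electronic energy. For the other solvent, the barrier, counted from the separated molecules, rises by 1.7 kcal/mol on the way from the gas phase into a conductor-like polarizable continuum model of toluene, at B3LYP-D3(BJ)/def2-SVP, in electronic energy, and the barrier, counted from the separated molecules, rises by 1.4 kcal/mol on the way from the gas phase into the SMD (solvation model based on density) continuum model of toluene, at B3LYP-D3(BJ)/def2-SVP, in electronic energy.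

Where does the step lead? The path has a -43.9 kcal/mol reaction energy at ωB97M-V/def2-TZVP//B3LYP-D3(BJ)/def2-SVP in the gas phase, in electronic energy, between the minima at the two ends of the path. The geometry's own level gives a -42.6 kcal/mol reaction energy at B3LYP-D3(BJ)/def2-SVP in the gas phase, in electronic energy, between the minima at the two ends of the path. The two sides show a -49.8 kcal/mol reaction energy at ωB97M-V/def2-TZVP//B3LYP-D3(BJ)/def2-SVP in the gas phase, in electronic energy, between the separate, relaxed molecules of the two sides. The blind forecast of -40.0 kcal/mol for the reaction energy in electronic energy between the separate, relaxed molecules of the two sides at ωB97M-V/def2-TZVP//B3LYP-D3(BJ)/def2-SVP in the gas phase proved 9.8 kcal/mol too high.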